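The bonds to make and break in `CO[C:1](=[O:6])[N-:4][N+:8]#[C:9]c1cccc(F)c1>>CO[c:1]1[o:6][c:9](-c2cccc(F)c2)[n:8][n:4]1` come to one new link, C9-O6, with every drawn link kept. As drawn, from left to right, this step is a ring closure of an N-acyl nitrile imine to a 1,3,4-oxadiazole. The ring closes through the carbonyl oxygen of the alkoxycarbonyl group on nitrogen, not through that group's alkoxy oxygen. The reactant is an open chain, neutral overall, with formal charges on two neighbouring nitrogens: N4 carries the negative one and N8 the positive one. N4 bears the methoxycarbonyl group through C1, whose carbonyl oxygen is O6. N8 is triply bonded to C9, and C9 bears a phenyl ring with a fluorine meta to the point of attachment. The product is neutral and has no formal charges. It holds a five-membered ring of two carbons, two nitrogens and one oxygen. In this ring O6 is bonded to both C1 and C9. C1-O6 drops to a single bond. In one Kekulé form of the product, N4-C1 rises to a double bond, and C9-N8 drops from a triple to a double bond. The geometries come from B3LYP-D3(BJ)/def2-SVP and stay the same at both levels; each reaction energy is taken between the reactant and the product, each at its lowest located minimum; the comparison is of electronic energies in the gas phase. The reaction energy of this step is -22.6 kcal/mol at B3LYP-D3(BJ)/def2-SVP, -21.2 kcal/mol at B3LYP-D3(BJ)/def2-TZVP, a shift of +1.4 kcal/mol. Among the 134 steps counted for this class, the same change of level shifts the reaction energy by +0.9 kcal/mol in the median, by +0.1 kcal/mol to +1.4 kcal/mol in eight of ten; among those counted, this step lies at the upper end of that span. With a further step of this class in hand, the estimate of the reaction energy at B3LYP-D3(BJ)/def2-TZVP is the value at B3LYP-D3(BJ)/def2-SVP plus 0.9 kcal/mol; 0.8 kcal/mol is the margin, that span's farthest reach from its median; what the margin covers is the shift's spread among the counted steps, not the error of either level; 0.8 kcal/mol of margin on a median of 0.9 kcal/mol is more than half: what carries to a further step is the direction of the shift more than its size. Applied to this step, the rule turns -22.6 kcal/mol into -21.7 kcal/mol (plus 0.9 kcal/mol); at B3LYP-D3(BJ)/def2-TZVP the calculation gives -21.2 kcal/mol, 0.5 kcal/mol away, inside the margin; taken over unchanged, the value at B3LYP-D3(BJ)/def2-SVP would lie 1.4 kcal/mol from the one at B3LYP-D3(BJ)/def2-TZVP. With the geometries unchanged, a better level, ωB97M-V/def2-TZVP, gives this step a reaction energy of -31.4 kcal/mol.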